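Student: How far does the barrier for opening this ring depend on the level at which it is evaluated?

Tutor: Let us look at the molecule before any energy. The reactant `C[C:7]1=[C:1](C)[C:6](=O)[CH:4]=[N:5]1` is a five-membered ring made of C7, C1, C6, C4 and N5. C7 and C1 each carry a methyl group and are joined by a double bond as drawn. C6 is the carbonyl carbon, with its oxygen outside the ring, and it sits between C1 and C4. C4 bears one hydrogen and is doubly bonded to N5, and N5 is singly bonded to C7, which completes the ring.

Now the product, `C[C:7](=[N+:5]=[CH-:4])[C:1](C)=[C:6]=O`. It is an open chain. The bond C6-C4 breaks, and nothing new forms in its place. The remaining atoms rearrange their bonding along the chain. C6-C1 rises to a double bond, so C6 now holds two double bonds, one to C1 and one to oxygen. C7-C1 drops to a single bond. C7-N5 rises to a double bond, so N5 is drawn with a formal positive charge between two double bonds, and C4 at the chain's end is drawn with a formal negative charge. A neutral ring thus gives a chain drawn with separated charges.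

The saddle point and the minima on both sides of it were optimised at B3LYP-D3(BJ)/def2-SVP, and the other levels are single points on those structures. A word on conventions: what follows is electronic energy at B3LYP-D3(BJ)/def2-SVP in the gas phase wherever nothing else is named, with each barrier counted from the minimum at the reactant end of the path.

What is open, then? What does the dispersion term do to the barrier? What does each of the two other levels do to it? And how high is the barrier itself at every level?

Take the dispersion term to begin with: at B3LYP-D3(BJ)/def2-SVP, in electronic energy, the D3(BJ) dispersion term moves the barrier, counted from the minimum at the reactant end of the path, by 0.3 kcal/mol, which counts as about the same.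

Next comes a level with another functional and another basis set: set against B3LYP-D3(BJ)/def2-SVP, M06-2X/def2-TZVP//B3LYP-D3(BJ)/def2-SVP raises the barrier, counted from the minimum at the reactant end of the path, by 4.7 kcal/mol, both in electronic energy in the gas phase.

For the remaining level the same question has this answer: set against B3LYP-D3(BJ)/def2-SVP, ωB97M-V/def2-TZVP//B3LYP-D3(BJ)/def2-SVP raises the barrier, counted from the minimum at the reactant end of the path, by 5.6 kcal/mol, both in electronic energy in the gas phase.

With the shifts told, here are the barriers themselves for the breaking of the ring: keeping the structures of the saddle point and of the minima on both sides as B3LYP-D3(BJ)/def2-SVP gave them, the barrier in electronic energy above the minimum at the reactant end of the path in the gas phase is 53.9 kcal/mol at B3LYP-D3(BJ)/def2-SVP, 54.1 kcal/mol at B3LYP/def2-SVP, 58.6 kcal/mol at M06-2X/def2-TZVP and 59.5 kcal/mol at ωB97M-V/def2-TZVP.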